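Question: which bonds change between which atoms in the step `C[C:3]1=[C:4](c2ccccc2)[N:2](C)[C:9](=[O:1])[C:7]1=O>>C[C:3](/[C:4](c1ccccc1)=[N:2]/C)=[C:7]=O.[C-:9]#[O+:1]`, and what barrier does the calculation give for it?

In the reactant `C[C:3]1=[C:4](c2ccccc2)[N:2](C)[C:9](=[O:1])[C:7]1=O`, a methyl group sits on N2, a phenyl group on C4 and a methyl group on C3, while C9 carries the carbonyl oxygen O1 and C7 carries a second, unlabelled carbonyl oxygen. The step drawn here, read from left to right, is a loss of carbon monoxide from a pyrrole-2,3-dione to an imidoylketene.

The ring of the reactant holds five atoms: N2, C4, C3, C7 and C9. Its one carbon-carbon double bond is C3-C4, and its two carbonyl carbons, C7 and C9, are neighbours. C9 is bonded to N2 and C7 in the ring and to O1 outside it.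

Two bonds break, N2-C9 and C9-C7, and these are the two ring bonds at C9. C9 leaves the ring with O1 as `[C-:9]#[O+:1]`, where C9-O1 is drawn as a triple bond, with a formal negative charge on C9 and a formal positive charge on O1. The ring is gone, and N2, C4, C3 and C7 remain as an open chain. Within that chain, N2-C4 rises to a double bond, C3-C4 drops to a single bond and C7-C3 rises to a double bond. No bond forms between atoms that were unbonded in the reactant.

What is new in `C/[N:2]=[C:4](/[C:3](C)=[C:7]=O)c1ccccc1` is an imine unit at N2 and C4 and a ketene unit at C3 and C7, where C7 bears only double bonds, one to C3 and one to its oxygen.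

Barriers from the reactant at its lowest located minimum, in electronic energy, in the gas phase, on geometries optimised at B3LYP-D3(BJ)/def2-SVP. This step's barrier reads 48.2 kcal/mol at M06-2X/def2-TZVP and 48.0 kcal/mol at ωB97M-V/def2-TZVP, a move by -0.2 kcal/mol. Over 176 steps of the class, computed alike, that change has a median of +0.1 kcal/mol; its middle eight tenths run from -0.3 kcal/mol to +0.5 kcal/mol: this step lies inside that span. The class's median move, +0.1 kcal/mol, is small: what counts on a next step of this class computed alike is the allowance: the barrier at M06-2X/def2-TZVP with the median added came within 0.4 kcal/mol of the barrier at ωB97M-V/def2-TZVP in eight of ten or more of these steps. For this step too the sum came within the allowance: 48.3 kcal/mol, 0.3 kcal/mol from its barrier at ωB97M-V/def2-TZVP; without the median added the miss is 0.2 kcal/mol; this step is one of the 176 steps counted.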